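Put yourself where the forecaster stood. It could see the structures, the bonds that change, the level and the medium; it could see no number from the calculation. Here is the step it was shown: `COC(=O)[CH-:2][S@@+:5](C)[CH2:1]/[CH:8]=[CH:7]/C(F)(F)F>>COC(=O)[C@@H:2]([S:5]C)[C@@H:7](C(F)(F)F)[CH:8]=[CH2:1]`. As drawn, from left to right, this step is a [2,3]-sigmatropic rearrangement of an allylic sulfonium or ammonium ylide.

What can you read off the drawing? C2 carries the ester group and the negative formal charge, and it is bonded to S5, which carries the positive formal charge. S5 also holds a methyl group and C1. C8 is joined to C7 by a double bond, and C7 bears the trifluoromethyl group. On the right of the arrow, C7-C2 forms and C1-S5 breaks, while C8-C1 rises to a double bond and C7-C8 drops to a single bond.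

How high should the barrier be? The forecaster reasoned that the ester group would make C2 a weaker nucleophile and raise the barrier. It reasoned that the trifluoromethyl group would make C7 more electrophilic and help draw the carbanion in.

What about the two bonds at the saddle point? The forecaster expected both to be extended at the transition state.

And the look of the transition state? The forecaster argued that a charge-separated ylide should give way to a neutral product with a new carbon-carbon bond in an exothermic step. It concluded that the transition state should resemble the reactant and be early.

Now turn to the calculation. The saddle point has a single imaginary frequency of 166i cm-1. Which bonds move in that mode? Of the stretching of the two forming and breaking bonds in the imaginary mode, C7-C2 makes up 55%.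

Take the bond that breaks. The optimised structures have C1-S5 measuring 1.91 Å at the reactant end of the path and C1-S5 measuring 2.39 Å at the transition state. For that distance, the forecast of 2.30 Å for C1-S5 was 0.09 Å too short, which counts as a hit.

Now the new bond. The saddle point holds C7-C2 measuring 2.66 Å. The forecast of 2.25 Å for C7-C2 was 0.41 Å too short. The other end of the path has C7-C2 measuring 1.54 Å at the product end of the path.

For the next question you need the scale: charges are IAO charges and bond orders are Wiberg bond orders in the IAO basis, at B3LYP-D3(BJ)/def2-SVP. The saddle point shows C7-C2 with a bond order of 0.19 at the transition state and C1-S5 with a bond order of 0.38. Beside them stand C8-C1 with a bond order of 1.37 and C7-C8 with a bond order of 1.58.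

How far has each bond come? C7-C2 has covered 19% of the way to its product bond order, and C1-S5 has covered 53% of the way to its product bond order. At the transition state, C1-S5 is further along than C7-C2. On average the two forming and breaking bonds stand at 36% of their change in bond order at the transition state, with a synchronicity of 0.52 at the transition state. As to the position of the saddle point on the path, the blind forecast that the transition state would be early holds: the saddle point is early.

Look next at the two atoms that bear the formal charges in the drawing. The calculation pairs a charge of -0.61 e on C2 at the reactant end of the path with a charge of -0.46 e on C2 at the transition state. For the sulfur, the pairing is a charge of 0.72 e on S5 at the reactant end of the path with a charge of 0.50 e on S5 at the transition state.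

That leaves the energies. Unless the sentence names something else, read every energy as electronic energy at ωB97M-V/def2-TZVP on geometries from B3LYP-D3(BJ)/def2-SVP in the gas phase and every barrier as measured from the minimum at the reactant end of the path. The whole step comes to a -34.7 kcal/mol reaction energy in electronic energy between the minima at the two ends of the path at ωB97M-V/def2-TZVP//B3LYP-D3(BJ)/def2-SVP in the gas phase.

And the climb to the saddle point? The calculation arrives at a 15.6 kcal/mol barrier in electronic energy above the minimum at the reactant end of the path at ωB97M-V/def2-TZVP//B3LYP-D3(BJ)/def2-SVP in the gas phase. The blind forecast of 18.0 kcal/mol for the barrier in electronic energy above the minimum at the reactant end of the path at ωB97M-V/def2-TZVP//B3LYP-D3(BJ)/def2-SVP in the gas phase was 2.4 kcal/mol too high.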